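In `FC(F)(F)[C:5]#[N+:1][S-:8].C1C[C:9](=[O:4])C1>>FC(F)(F)[C:5]1=[N:1][S:8][C:9]2(CCC2)[O:4]1`, the bonds to be made are C5-O4 and S8-C9, while C5-N1 and O4-C9 each give up one bond. The step drawn here, read from left to right, is a 1,3-dipolar cycloaddition of a nitrile sulfide to a carbonyl group. One reactant, `FC(F)(F)[C:5]#[N+:1][S-:8]`, is the nitrile sulfide, and its reacting atoms form the open chain C5, N1, S8. C5 carries a trifluoromethyl group and is joined to N1 by a triple bond. N1 bears a formal positive charge and is joined by a single bond to S8, which bears a formal negative charge and has no other neighbour. C5 and S8 are the two ends of this chain, and each receives a new bond in the step. The other reactant, `[O:4]=[C:9]1CCC1`, is cyclobutanone, a four-membered carbon ring with one carbonyl group. Its carbonyl carbon C9 is a ring atom, double-bonded to O4 and flanked by two ring methylene groups, and a third methylene group links those two. O4 has no other neighbour. The carbon end of the chain pairs with the carbonyl oxygen, and the sulfur end pairs with the carbonyl carbon: C5-O4 forms and S8-C9 forms. C5-N1 drops from a triple to a double bond, and O4-C9 drops to a single bond. The product, `FC(F)(F)[C:5]1=[N:1][S:8][C:9]2(CCC2)[O:4]1`, holds a new five-membered ring of C5, N1, S8, C9 and O4 and carries no formal charges. C9 is now a spiro centre shared with the intact four-membered ring and bears O4 and S8, and C5 bears the trifluoromethyl group, O4 and a double bond to N1. Counted from the separated molecules: electronic energies, gas phase, geometries from B3LYP-D3(BJ)/def2-SVP throughout. This step's barrier is 11.4 kcal/mol at B3LYP/def2-SVP and 4.7 kcal/mol at B3LYP-D3(BJ)/def2-SVP: it moves by -6.7 kcal/mol. Over 42 steps of the class, computed alike, that change has a median of -7.5 kcal/mol; its middle eight tenths run from -8.9 kcal/mol to -5.9 kcal/mol: this step lies inside that span. In eight of ten or more of these steps the class's median, added to the barrier at B3LYP/def2-SVP, gave the barrier at B3LYP-D3(BJ)/def2-SVP to within 1.6 kcal/mol: on a next step of the class computed alike allow for that much. On this step itself 11.4 kcal/mol with the median added gives 3.9 kcal/mol, 0.8 kcal/mol from the 4.7 kcal/mol at B3LYP-D3(BJ)/def2-SVP: within that allowance; with nothing added the two barriers lie 6.7 kcal/mol apart; this step is itself among the 42 steps counted.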